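Read as drawn, the dipole `N#C[C:8]#[N+:4][O-:5]` carries a cyano group on C8, which is joined to N4, and N4 in turn to the formally negative O5. The alkene `O=[N+]([O-])/[CH:7]=[CH:1]/C1CC1` bears a nitro group on C7 and a cyclopropyl ring on C1, on opposite sides of the double bond. In the product `N#C[C:8]1=[N:4][O:5][C@H:1](C2CC2)[C@H:7]1[N+](=O)[O-]` C8-C7 forms and O5-C1 forms, so a five-membered ring closes that holds all five labelled atoms.

The forecaster reasoned that the cyano group makes the dipole a reactive partner and that the nitro group activates the alkene. It thought that two partners of the same electronic kind are not ideally paired, so the barrier should be low among cycloadditions of this sort without vanishing. The forecaster judged the demand for space to be small, since the dipole was thought to be linear and the cyclopropyl ring compact. For the reaction energy the forecaster argued that pi bonds are traded for two sigma bonds in an unstrained ring, and it expected a strongly favourable balance. It assumed that losing the conjugation between alkene and nitro group would cost something, while the cyano group would stay conjugated with the remaining carbon-nitrogen double bond.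

A convention comes before any value: energies are given in electronic energy at ωB97M-V/def2-TZVP//B3LYP-D3(BJ)/def2-SVP in the gas phase, unless something else is named, and a barrier is counted from the separated molecules. For the saddle point, in which the reacting atoms form a ring of five, the calculation finds a barrier in electronic energy above the separated molecules at ωB97M-V/def2-TZVP//B3LYP-D3(BJ)/def2-SVP in the gas phase that comes to 14.1 kcal/mol. The blind forecast of 12.5 kcal/mol for the barrier in electronic energy above the separated molecules at ωB97M-V/def2-TZVP//B3LYP-D3(BJ)/def2-SVP in the gas phase came out 1.6 kcal/mol too low, which counts as a hit. The product side is described by a reaction energy of -46.4 kcal/mol in electronic energy between the separate, relaxed molecules of the two sides at ωB97M-V/def2-TZVP//B3LYP-D3(BJ)/def2-SVP in the gas phase. On this second quantity, the blind forecast of -45.0 kcal/mol for the reaction energy in electronic energy between the separate, relaxed molecules of the two sides at ωB97M-V/def2-TZVP//B3LYP-D3(BJ)/def2-SVP in the gas phase came out 1.4 kcal/mol too high, which counts as a hit.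

The same saddle point can be quoted in other kinds of energy. With the vibrational ground state included, going from electronic energy to electronic energy with zero-point energy at B3LYP-D3(BJ)/def2-SVP in the gas phase moves the barrier, counted from the separated molecules, by 0.0 kcal/mol, which counts as about the same. One kind further, going from electronic energy to enthalpy at B3LYP-D3(BJ)/def2-SVP in the gas phase moves the barrier, counted from the separated molecules, by 0.4 kcal/mol, which counts as about the same. The free energy is a different matter: going from electronic energy to free energy (harmonic, 1 atm) at B3LYP-D3(BJ)/def2-SVP in the gas phase raises the barrier, counted from the separated molecules, by 11.1 kcal/mol. With the low modes treated separately, going from electronic energy to free energy (low modes after Grimme, 1 atm) at B3LYP-D3(BJ)/def2-SVP in the gas phase raises the barrier, counted from the separated molecules, by 11.8 kcal/mol. The standard state of a free energy for dissolved species is a fixed reference concentration of one mole per litre for every species, in place of a reference pressure. Quoted in that state, the computed value is a barrier in free energy (harmonic, 1 M) above the separated molecules at ωB97M-V/def2-TZVP//B3LYP-D3(BJ)/def2-SVP in the gas phase that comes to 23.2 kcal/mol.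

There remains the starting point of the count. The two partners form a complex ahead of the saddle point, and from it the climb is a barrier in electronic energy above the complex of the two partners at ωB97M-V/def2-TZVP//B3LYP-D3(BJ)/def2-SVP in the gas phase that comes to 18.7 kcal/mol.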